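The question is how high the barrier of the step `O=[C:7]=[CH:1]Br.COC(C[CH:4]=[O:5])OC>>COC(C[C@@H:4]1[C@H:1](Br)[C:7](=O)[O:5]1)OC` stands, and how far it differs from one set of surroundings to the next.

On the left, C1 carries a bromine atom and one hydrogen and is doubly bonded to C7, which has a second double bond to an oxygen atom that bears no label: this partner is bromoketene, `O=[C:7]=[CH:1]Br`. C7 has no other neighbour. The other partner, `COC(C[CH:4]=[O:5])OC`, is an aldehyde: C4 carries one hydrogen, is doubly bonded to O5 and is attached to a methylene group. That methylene group leads on to a carbon bearing two methoxy groups, an acetal carbon, which stands two bonds away from C4.

On the right, the drawn product holds a four-membered ring made of C1, C7, O5 and C4, a cyclic ester. C7 stays bonded to its unlabelled oxygen atom by a double bond and is now the carbonyl carbon of that ester. O5 is the ring oxygen, linking C7 to C4. The bromine atom stays on C1, and the methylene group with its acetal carbon stays on C4. C1 and C4 are neighbours in the ring, and each is a stereocentre as drawn, with one hydrogen on each.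

Setting the two sides against each other gives the bond changes. Two bonds form: C1-C4 and C7-O5. C1-C7 drops to a single bond, and C4-O5 drops to a single bond. Every atom of both partners reappears in the product, so nothing leaves and the step is an addition. The methoxy groups, the methylene group and the bromine atom keep the bonds they have on the left.

Energies are electronic, at B3LYP-D3(BJ)/def2-SVP; the barrier is counted from the complex of the two partners; each number in a solvent rests on single points at the gas-phase geometries and is set against the gas phase; 0.5 kcal/mol or less counts as about the same. For this step the calculation finds a barrier of 23.5 kcal/mol in the gas phase. The ring oxygen O5 of the product comes from the aldehyde group of the partner drawn on the right of the plus sign. Acetonitrile lowers the barrier by 1.7 kcal/mol in the conductor-like model and lowers it by 2.7 kcal/mol in SMD. Toluene lowers the barrier by 0.9 kcal/mol in the conductor-like model and lowers it by 1.5 kcal/mol in SMD. Of the two solvents in the conductor-like model, acetonitrile gives the lower barrier, by 0.8 kcal/mol. The charges are IAO charges. The labelled atoms are C1, the bromine-bearing carbon of the ketene, C7, its central carbon, C4, the aldehyde carbon, and O5, the aldehyde oxygen; C1-C4 and C7-O5 form, C1-C7 drops to a single bond and C4-O5 drops to a single bond. At the transition state the labelled atoms bear about as much charge, signs aside, as at the reactant end of the path. In every 100 steps computed alike whose labelled atoms bear about as much charge, signs aside, at the transition state, acetonitrile in the conductor-like model lowers the barrier in 51, raises it in 16 and leaves it about the same in 33: this step belongs to the 51 with the lower barrier; in SMD acetonitrile lowers this step's barrier.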